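Which bonds have to be made and broken in `COC(=O)[N-:4]/[N+:8](C)=[N:7]/C.C[C:3]#[C:2]Br>>COC(=O)[N:4]1[N:8](C)[N:7](C)[C:3](C)=[C:2]1Br`?

The step drawn here, read from left to right, is a 1,3-dipolar cycloaddition of an azimine to an alkyne.

Two bonds have to be made, N7-C3 and N4-C2, and each of them joins the azimine to the alkyne. Nothing is broken outright in the drawn structures: the other changes to read off them are changes of bond order. N7-N8, a double bond in the azimine, drops to a single bond. C3-C2, a triple bond in the alkyne, drops to a double bond.

Now the two molecules. The azimine `C/[N:7]=[N+:8](\C)[N-:4]C(=O)OC` is a chain of three nitrogen atoms, N4, N8 and N7. N4 stands at one end, carries the formal negative charge and bears a methoxycarbonyl group, bonded through its carbonyl carbon. N8 is the central atom, carries the formal positive charge and bears a methyl group. N7 stands at the other end, bears a second methyl group and holds the double bond to N8. The alkyne `C[C:3]#[C:2]Br` has a methyl group on C3 and a bromine atom on C2. N7 bonds to the carbon with the methyl group, and N4 bonds to the carbon with the bromine atom. At the saddle point the reacting atoms N4, N8, N7, C3 and C2 form a ring of five atoms.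

The product `COC(=O)[N:4]1[C:2](Br)=[C:3](C)[N:7](C)[N:8]1C` holds a new five-membered ring and no formal charges. C2 now bears N4 and the bromine atom, C3 bears N7 and its methyl group, and a double bond links the two carbons.

Counted from the separated molecules: electronic energies, gas phase, geometries from B3LYP-D3(BJ)/def2-SVP throughout.

+4.5 kcal/mol: by so much this step's barrier moves from B3LYP-D3(BJ)/def2-SVP, 8.1 kcal/mol, to B3LYP-D3(BJ)/def2-TZVP, 12.6 kcal/mol.

For that change the class's median is +5.2 kcal/mol over 255 steps computed alike; eight of ten lie between +3.7 kcal/mol and +6.3 kcal/mol; this step lies inside that span.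

Add the class's median to a barrier at B3LYP-D3(BJ)/def2-SVP: in eight of ten or more of these steps the sum lay within 1.5 kcal/mol of the barrier at B3LYP-D3(BJ)/def2-TZVP; on a next step of the class allow for as much.

Tried on this step: 13.3 kcal/mol expected, 12.6 kcal/mol found at B3LYP-D3(BJ)/def2-TZVP: off by 0.7 kcal/mol, inside the allowance.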